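Which bonds change, and between which atoms, in the step `N[CH2:3][C:7](N)(C[CH:1]=[O:6])[OH:5]>>N[CH2:3][CH:1](C[C:7](N)=[O:5])[OH:6]`? The bonds change in a ring of six reacting atoms at the saddle point: C1, C3, C7, O5, H5 and O6. The steps classed with this one are steps that start from one molecule, taken from two public data sets and computed anew; they share one pattern of bonds with it: a carbon-carbon bond forms, a hydrogen-oxygen bond forms, a carbon-carbon bond breaks, a hydrogen-oxygen bond breaks, a carbon-oxygen single bond becomes a double bond and a carbon-oxygen double bond becomes a single bond. For the class it counts which bonds change and which of them share an atom, nothing else in the molecule; no member has more than 10 non-hydrogen atoms.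

The reactant is an open chain of four carbon atoms, with no ring as drawn. At one end of the chain stands an aldehyde group, in which C1 bears one hydrogen and a double bond to O6. An unlabelled methylene group links C1 to C7. C7 is a hemiaminal carbon: it bears an amino group and the hydroxyl group O5-H5. The remaining neighbour of C7 is C3, a methylene carbon at the other end of the chain, and C3 carries its own amino group. C3-C7 breaks and C1-C3 forms. O5-H5 breaks and O6-H5 forms. C7-O5 rises to a double bond, and C1-O6 drops to a single bond. The product holds a new amide group at C7, with O5 as its double-bonded oxygen. C1 is now an alcohol carbon, bearing the hydroxyl group O6-H5, one hydrogen, the unlabelled methylene group and the new neighbour C3.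

Measured from the minimum at the reactant end of the path, the two barriers share one level, B3LYP-D3(BJ)/def2-SVP, which also gave geometries and harmonic frequencies; the gas counts as ideal, 1 atm, 298.15 K; in this class one molecule passes through the saddle point. The Gibbs free energy of activation is the electronic barrier plus the changes in zero-point energy and thermal enthalpy, plus the entropy term, which is minus the temperature times the change in entropy. For this step the calculation gives 47.0 kcal/mol in electronic energy and 46.3 kcal/mol in free energy: its correction is -0.7 kcal/mol. Among 162 steps of this class the correction runs from -4.0 kcal/mol to -1.5 kcal/mol in four cases of five, with -2.6 kcal/mol as its median; the step told here lies over that range. On a further step of the class take 2.6 kcal/mol off the electronic barrier and keep a margin of 1.4 kcal/mol: that held in at least four of five counted steps. For this step the median correction gives 44.4 kcal/mol, the computed barrier 46.3 kcal/mol: a gap of 1.9 kcal/mol, outside the margin. On the same geometries the more reliable ωB97M-V/def2-TZVP gives this step an electronic barrier of 56.1 kcal/mol.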